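B: How high is the barrier when the substrate meets the acrylonitrile?

A: Read the drawn step: `c1cc(C(C[CH:3]N[C@H](c2ccccc2)C)=O)c(OC)cc1.N#C[CH:9]=[CH2:7]>>c1c([C@@H](N[C@H:3](CC(c2c(cccc2)OC)=O)[CH2:7][CH:9]C#N)C)cccc1`

B: What kind of step is this?

A: In kind, the step is an addition of a carbon radical to an alkene that carries an acceptor group.

B: Which alkene carbon does C3 bond to, and what else has to change?

A: C7, the methylene end. One bond forms, C3-C7. The C7-C9 double bond falls to a single bond, and in the product C9 bears the unpaired electron, next to the cyano group.

B: What surrounds the reacting atoms?

A: C3 carries one hydrogen, the amine nitrogen with its phenylethyl group, and a methylene group leading on to the ketone, whose other side is a methoxyphenyl ring. C7 carries two hydrogens and nothing else. C9 carries one hydrogen and the cyano group.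

B: How close are C3 and C7 in the transition state, and how far has the alkene bond stretched there?

A: The transition state shows C3-C7 at 2.35 Å at the saddle, beside a C7-C9 distance of 1.36 Å in the transition structure.

B: And the same alkene bond on either side of that picture?

A: The two flanking structures show C7-C9 at 1.33 Å at the reactant end and a C7-C9 distance of 1.49 Å at the end of the path.

B: Now the energies. What do they refer to?

A: The measure is gas-phase electronic energy, from the complex of the two partners. A neural network potential named OrbMol v2 gave the energies and geometries.

B: So, my opening question: how high?

A: The partners face a barrier of 2.3 kcal/mol. Only one starting arrangement and conformer of the partners was followed.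

B: And the balance of the whole step?

A: This step carries a -20.3 kcal/mol reaction energy between the minima at either end. The potential aims to copy ωB97M-V in def2-TZVPD.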